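`O=c1o[cH:1][cH:7][cH:2][cH:3]1.CC(C)[C:6](C)=[CH2:8]`

C3-C6 and C1-C8 have to be made, and no pair of bonded atoms comes fully apart, in `O=c1o[cH:1][cH:7][cH:2][cH:3]1.CC(C)[C:6](C)=[CH2:8]>>CC(C)[C@:6]1(C)[C@H:3]2C(=O)O[C@H:1]([CH:7]=[CH:2]2)[CH2:8]1`. The step drawn here, read from left to right, is a Diels-Alder reaction of a 2-pyrone with an alkene.

Left side, two molecules. One is the pyrone, a six-membered ring with one ring oxygen and a carbonyl group. Going round from the ring oxygen, the atoms are C1, C7, C2, C3 and then the carbonyl carbon. C1 carries one hydrogen and is bonded to the ring oxygen; C3 carries one hydrogen and is bonded to the carbonyl carbon. The other molecule is an alkene with its double bond between C6 and C8. C8 is a methylene end, and C6 carries a methyl group and an isopropyl group.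

Right side, one bicyclic molecule with C1 and C3 as bridgeheads. Three bridges of two atoms each join them: C7 and C2; the ring oxygen and the carbonyl carbon, as an ester group; C8 and C6. C6-C8, C7-C1 and C3-C2 each drop to a single bond, and C2-C7 rises to a double bond. C6 ends up bonded to four carbons: its methyl carbon, its isopropyl carbon, C3 and C8. The product is drawn with a defined configuration at C1, C3 and C6.

The geometries come from B3LYP-D3(BJ)/def2-SVP and stay the same at both levels; a reaction energy is the difference between the separate, relaxed molecules of the two sides; the energies are electronic, in the gas phase. This step's reaction energy is -25.3 kcal/mol at M06-2X/def2-TZVP and -29.0 kcal/mol at ωB97M-V/def2-TZVP; the shift is -3.7 kcal/mol. Over 317 counted steps of this class, the shift has a median of -4.1 kcal/mol, eight of ten from -4.7 kcal/mol to -3.5 kcal/mol; this step is among those counted and lies inside that span. For a further step of this class, the estimate of the reaction energy at ωB97M-V/def2-TZVP is the value at M06-2X/def2-TZVP less 4.1 kcal/mol, usually to within 0.6 kcal/mol, as far as that span reaches from the median; such a margin covers the move from one level to the other and says nothing of the error left at the second. This step by the rule: -25.3 kcal/mol less 4.1 kcal/mol comes to -29.4 kcal/mol, against -29.0 kcal/mol at ωB97M-V/def2-TZVP; 0.4 kcal/mol apart, inside the margin.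

How often such an estimate holds was counted on some computed cases of the class; for further cases it may hold less often.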